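Student: When these two molecules close a ring, which partner hands over electrons, and do the two new bonds grow alike?

Start with who is who: partner A is `CC(=O)[C:7]#[N+:5][O-:8]`, which bears N5, C7 and O8, and partner B is `[CH2:2]=[C:4](C)CO`, which bears C2 and C4. The frontier orbitals come next, and they are energies. For all energies of this answer, the level is B3LYP-D3(BJ)/def2-SVP in the gas phase and the energies are given in electronic energy, unless something else is named; a barrier is counted from the complex of the two partners. The calculation places the HOMO of partner A at -7.6 eV and the LUMO of partner A at -2.3 eV. For partner B it finds the HOMO of partner B at -7.0 eV and the LUMO of partner B at 0.1 eV. Which pairing of filled and empty orbital lies closer in energy? Here the gap from the HOMO of partner B to the LUMO of partner A, 4.8 eV, is smaller than the gap from the HOMO of partner A to the LUMO of partner B, 7.8 eV. Which way does charge move at the saddle point? A word on bookkeeping: bond orders are Wiberg bond orders in the IAO basis and charges are IAO charges. With that settled, partner B has given up 0.12 e of charge at the transition state.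

Now read the drawn structures. C7 carries an acetyl group and is triply bonded to N5, which bears a positive formal charge; O8 bears the negative one. In partner B, C2 is a plain methylene end, while C4 carries a methyl group and a hydroxymethyl group. The bond C7-C2 forms and the bond O8-C4 forms, so a ring of five atoms closes in the product. The link C7-N5 drops to a double bond, and C2-C4 drops to a single bond. The two ends of the alkene differ in what they carry. How far has each new contact come at the saddle point?

The reacting atoms form a ring of five atoms there, and the optimised structure has lengths of 2.16 Å for C7-C2 and 2.87 Å for O8-C4 at the transition state. In terms of bonding, the bond order of C7-C2 at the transition state, 0.28, is larger than that of O8-C4, 0.11. Which of the two contacts does the motion across the saddle point stretch? In the vibration with a single imaginary frequency of 303i cm-1, C7-C2 makes up 74% of the stretching of the two forming bonds in the imaginary mode. As for the sequence, along the path C7-C2 changes before O8-C4. Does an intermediate appear between the two events? According to the computed path, the path has a single stage. Where between the two ends does the saddle point lie? By the bond orders, the two forming bonds have made 20% of their change in bond order on average at the transition state, and the transition state is early.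

How high is the climb, and where does the step end? The climb comes out as a 9.6 kcal/mol barrier in electronic energy above the complex of the two partners at B3LYP-D3(BJ)/def2-SVP in the gas phase. The step ends with a -43.1 kcal/mol reaction energy in electronic energy between the minima at the two ends of the path at B3LYP-D3(BJ)/def2-SVP in the gas phase. For steps of this kind the more reliable ωB97M-V/def2-TZVP puts the reaction energy about 10 kcal/mol lower than B3LYP-D3(BJ)/def2-SVP does, which would make it about -53 kcal/mol for this step.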